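`COC(=O)[CH2:5][C:3]1([N+:9](C)(C)[O-:7])CCC1`

A: The forecaster thought of one atom above all on seeing the structures: the oxide oxygen O7.

B: Which structures?

A: This step: `COC(=O)[CH2:5][C:3]1([N+:9](C)(C)[O-:7])CCC1>>COC(=O)[CH:5]=[C:3]1CCC1.C[N:9](C)[OH:7]`. The step drawn here, read from left to right, is a Cope elimination.

B: Read the drawing for me.

A: C3 belongs to a four-membered ring and carries N9. N9 bears two methyl groups and O7, with a positive formal charge on N9 and a negative one on O7. C5 stands next to C3 and holds H5 and the ester group. As drawn, H5-O7 forms, H5-C5 breaks and C3-N9 breaks. C5-C3 rises to a double bond.

B: What did the forecaster make of O7?

A: It reasoned that O7 would serve as the internal base and pull H5 off C5 as C3-N9 breaks.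

B: And the substituents?

A: The forecaster argued that the ester group would let C5 carry partial negative charge. It expected this to lower the barrier.

B: Anything pulling the other way?

A: The forecaster thought the four-membered ring would work against that, since C3 must become trigonal. It also thought, mistakenly, that the nitrogen would have some difficulty leaving a fully substituted carbon; such substitution normally eases its departure in a Cope elimination.

B: And the balance?

A: The forecaster concluded that the ester effect would outweigh these two on balance.

B: What of the geometry?

A: The forecaster expected H5 to be past the midpoint of its transfer. H5-C5 should be stretched and H5-O7 should already be short. The saddle point as a whole should lie midway between reactant and product.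

B: Now to the calculation. How high is the climb?

A: Energies are given in electronic energy at ωB97M-V/def2-TZVP//B3LYP-D3(BJ)/def2-SVP in the gas phase and a barrier is counted from the reactant at its lowest located minimum, unless something else is named. With the saddle point and the minima on both sides kept as optimised at B3LYP-D3(BJ)/def2-SVP, the barrier in electronic energy above the reactant at its lowest located minimum in the gas phase comes to 10.1 kcal/mol at B3LYP-D3(BJ)/def2-SVP, 10.8 kcal/mol at B3LYP/6-31G(d), 12.5 kcal/mol at B3LYP-D3(BJ)/6-31G(d), 8.2 kcal/mol at PBE0-D3(BJ)/def2-SVP and 13.5 kcal/mol at ωB97M-V/def2-TZVP. The blind forecast of 26.0 kcal/mol for the barrier in electronic energy above the reactant at its lowest located minimum at ωB97M-V/def2-TZVP//B3LYP-D3(BJ)/def2-SVP in the gas phase turned out 12.5 kcal/mol too high.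

B: Does a continuum medium move that?

A: At B3LYP-D3(BJ)/def2-SVP, in electronic energy, a conductor-like polarizable continuum model of acetonitrile in place of the gas phase raises the barrier, counted from the reactant at its lowest located minimum, by 3.2 kcal/mol. Alongside that, at B3LYP-D3(BJ)/def2-SVP, in electronic energy, the SMD (solvation model based on density) continuum model of acetonitrile in place of the gas phase raises the barrier, counted from the reactant at its lowest located minimum, by 1.9 kcal/mol.

B: And the two sides of the equation?

A: The calculation arrives at a reaction energy that comes to 4.7 kcal/mol between the separate, relaxed molecules of the two sides, in electronic energy at ωB97M-V/def2-TZVP//B3LYP-D3(BJ)/def2-SVP in the gas phase.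

B: On to the bonds. Start with the one that gives up H5.

A: The optimised structures have H5-C5 measuring 1.12 Å at the reactant end of the path and H5-C5 measuring 1.43 Å at the transition state. The forecast of 1.35 Å for H5-C5 turned out 0.08 Å too short, which counts as a hit.

B: The bond being made?

A: The path gives H5-O7 measuring 0.97 Å at the product end of the path and H5-O7 measuring 1.19 Å at the transition state. The forecast of 1.25 Å for H5-O7 turned out 0.06 Å too long, which counts as a hit.

B: What of the third bond?

A: Here the geometries show C3-N9 measuring 1.56 Å at the reactant end of the path and C3-N9 measuring 1.69 Å at the transition state.

B: What motion crosses the saddle point?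

A: The saddle point has a single imaginary frequency of 1109i cm-1. H5-C5 makes up 54% of the stretching of the three forming and breaking bonds in the imaginary mode. H5-O7 makes up 46% of the stretching of the three forming and breaking bonds in the imaginary mode. C3-N9 makes up 0% of the stretching of the three forming and breaking bonds in the imaginary mode.

B: How far has each bond come?

A: The bond orders are of Wiberg's kind, in the IAO basis and the charges are IAO charges, at B3LYP-D3(BJ)/def2-SVP. The saddle point carries H5-O7 with a bond order of 0.47 at the transition state, H5-C5 with a bond order of 0.40 and C3-N9 with a bond order of 0.71. On the two bonds to the migrating hydrogen, H5-O7 stands at 52% of its change in bond order and H5-C5 stands at 53% of its change in bond order. For the carbon-nitrogen bond, C3-N9 stands at 17% of its change in bond order. Across the set, on average the three forming and breaking bonds stand at 41% of their change in bond order.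

B: And the look of the saddle point as a whole?

A: The blind forecast that the transition state would be central holds: the saddle point is central.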